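We stand at the reactant end of the path, with two separate molecules on the board and every bond as drawn on the left: `C[C:7](C#N)=[N+:4]=[N-:1].C[C:5](C1CC1)=[S:2]>>C[C@:7]1(C#N)[N:4]=[N:1][C@:5](C)(C2CC2)[S:2]1`. The step drawn here, read from left to right, is a 1,3-dipolar cycloaddition of a diazo compound to a thiocarbonyl group.

Let us read the left side atom by atom. C7 bears a methyl group and a cyano group, and a double bond joins it to N4, which carries the formal positive charge. N4 is joined by a double bond to N1, which carries the formal negative charge. In the other molecule, C5 bears a methyl group and a cyclopropyl group, and a double bond joins it to S2.

Now we read across the arrow. Two bonds form, C7-S2 and N1-C5. C7-N4 drops to a single bond, and S2-C5 drops to a single bond. On the right, a five-membered ring runs through C7, N4, N1, C5 and S2, back to C7, and the formal charges are gone. C7 keeps its methyl and cyano groups, and C5 keeps its methyl and cyclopropyl groups.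

We need our conventions on the board next. Unless something else is named, an energy here is an electronic energy at B3LYP-D3(BJ)/def2-SVP in the gas phase and a barrier is counted from the complex of the two partners. The charges are IAO charges and the bond orders are of Wiberg's kind, in the IAO basis.

We start by watching two pairs of atoms, C7 with S2 and N1 with C5. 1% of the way along the stretch of the path in which the bonds change, the electronic energy at B3LYP-D3(BJ)/def2-SVP in the gas phase lies 4.8 kcal/mol above the complex of the two partners; C7-S2 measures 2.85 Å (bond order 0.05), N1-C5 measures 2.60 Å (0.06).

Where on the path does the transition state lie? The transition state is reached at 43% of the stretch of the path in which the bonds change.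

How high is it? In the calculation, the saddle point carries a barrier of 12.1 kcal/mol at B3LYP-D3(BJ)/def2-SVP in the gas phase, in electronic energy, above the complex of the two partners. The same saddle point also carries a barrier of 13.8 kcal/mol at ωB97M-V/def2-TZVP//B3LYP-D3(BJ)/def2-SVP in the gas phase, in electronic energy, above the complex of the two partners.

How far have the bonds come at that saddle point? Judged by how far the bond changes have come at the transition state, 34% on average (under 40% early, over 60% late), the transition state is early; the per cent of the stretch says where it lies on the way, which is another measure.

Which of the two new bonds, C7-S2 or N1-C5, has come further there? At the transition state, N1-C5 and C7-S2 are about equally far along.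

And over the whole stretch, do these two bonds change together or one after the other? Along the path N1-C5 and C7-S2 change together.

Where does each of them reach its midpoint? C7-S2 is half changed at 55% of the stretch of the path in which the bonds change, and N1-C5 is half changed at 54% of that stretch.

The path has a single stage.

We return to the same two contacts, C7 to S2 and N1 to C5, in the closing part of the stretch. 98% of the way along the stretch of the path in which the bonds change, the electronic energy at B3LYP-D3(BJ)/def2-SVP in the gas phase lies 11.4 kcal/mol below the complex of the two partners; C7-S2 measures 1.98 Å (bond order 0.87), N1-C5 measures 1.53 Å (0.93). From the point at 98% of that stretch the energy has 4.2 kcal/mol yet to fall to the minimum at the product end of the path. The computed path has a -15.6 kcal/mol reaction energy at B3LYP-D3(BJ)/def2-SVP in the gas phase, in electronic energy, between the minima at the two ends of the path. On the same geometries the more reliable ωB97M-V/def2-TZVP gives this step a reaction energy of -24.6 kcal/mol.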